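I start with what is drawn. The first molecule is `[H]/N=[C:3](/C)[NH2:2]`. Its carbon C3 bears a methyl group, an imine nitrogen and the amino nitrogen N2. The second molecule is `[H]/N=[CH:7]\[O:9]C`. Its carbon C7 bears a hydrogen, an imine nitrogen and the methoxy oxygen O9. The products are `[H]/N=[C:3](/C)[O:9]C` and `[H]/N=[CH:7]\[NH2:2]`. So the two carbons swap substituents. I list the bonds. C7-N2 forms. O9-C3 forms. C7-O9 breaks. C3-N2 breaks. The four reacting atoms C3, N2, C7 and O9 make a ring of four atoms at the transition state.

What would one expect from the drawing alone? The forecaster mistook N2 for the best nucleophile present, which is in fact the imine nitrogen on C3, and reasoned that C7 is the more electrophilic carbon. It reasoned that N2 should go onto C7 and that the carbon-oxygen bond at C7 should loosen. The freed oxygen was expected to swing over to C3. The forecaster thought that N2 is a poor leaving group until C3 has a replacement partner. Hence it expected O9-C3 to change before C3-N2. It also expected a path in two stages, bond making and then bond breaking. The forecaster argued that a four-center exchange between neutral closed-shell partners has poor orbital overlap, so the barrier should be above that of ordinary addition-elimination steps. It judged that making and breaking should balance at the saddle point, so the transition state should be central.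

Now I walk the path. I fix my terms: by bond order is meant the Wiberg bond order in the IAO basis, by charge the IAO charge. For the energies, barriers are counted from the complex of the two partners; unless something else is named they are given in electronic energy, in the gas phase, at B3LYP-D3(BJ)/def2-SVP.

I look at all four ring bonds at a point on the reactant side: at 24% of the stretch of the path in which the bonds change the electronic energy at B3LYP-D3(BJ)/def2-SVP in the gas phase is 53.7 kcal/mol above the complex of the two partners, with C7-N2 at 1.79 Å (bond order 0.44), O9-C3 at 2.25 Å (0.07), C7-O9 at 1.58 Å (0.75), C3-N2 at 1.46 Å (0.96).

Next question: how high is the top? The calculation gives a barrier of 67.1 kcal/mol in electronic energy above the complex of the two partners at B3LYP-D3(BJ)/def2-SVP in the gas phase. The second level yields a barrier of 69.9 kcal/mol in electronic energy above the complex of the two partners at ωB97M-V/def2-TZVP//B3LYP-D3(BJ)/def2-SVP in the gas phase. On the height, the blind forecast of 45.0 kcal/mol for the barrier in electronic energy above the complex of the two partners at B3LYP-D3(BJ)/def2-SVP in the gas phase was 22.1 kcal/mol too low.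

Where does the top lie? The transition state lies at 51% of the stretch of the path in which the bonds change. The blind forecast that the transition state would be central holds: judged by how far the bond changes have come, the transition state is central.

Now the sequence of the bonds. I take the two forming bonds: along the path C7-N2 changes before O9-C3. For the two breaking bonds, along the path C3-N2 lags behind C7-O9. That leaves the pair at C3. The blind forecast that O9-C3 would change before C3-N2 along the path does not hold: along the path C3-N2 and O9-C3 change together.

How many stages does the path have? As to its shape, the forecast that the path would run in two stages does not hold: the path runs in one stage.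

I finish at the product end and check the same four bonds there: at 99% of the stretch of the path in which the bonds change the electronic energy at B3LYP-D3(BJ)/def2-SVP in the gas phase is 21.9 kcal/mol above the complex of the two partners, with C7-N2 at 1.38 Å (bond order 1.15), O9-C3 at 1.39 Å (0.99), C7-O9 at 2.40 Å (0.02), C3-N2 at 2.25 Å (0.07).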